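A: Given `Fc1ccc([NH:8][CH2:1][C@@H]2C3(CN(c4cc(F)cc(c4)F)C3)CN(C2)C(Cc2ncc(O)cc2)=O)cc1.c12c(cccc1)C([N:6]([O:2])C2=O)=O>>[C@@H]1([CH:1][NH:8]c2ccc(cc2)F)C2(CN(C1)C(=O)Cc1ncc(cc1)O)CN(c1cc(cc(c1)F)F)C2.c1cc2c(C([N:6]([OH:2])C2=O)=O)cc1`, the forecaster thought that O2 would act as an electrophilic oxygen radical and take H1 from C1.

B: What would be left behind?

A: The forecaster expected a carbon radical at C1 and the neutral hydroxy imide.

B: How would you class the step?

A: The drawing shows a hydrogen atom transfer to the phthalimide N-oxyl radical.

B: How strong would the bond at C1 be in that forecast?

A: The forecaster reasoned that the lone pair on N8 would stabilise the carbon radical through a three-electron interaction. That should make C1-H1 fairly weak. It reasoned that the fluorophenyl ring would claim some of the donation from that lone pair.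

B: And the bond gained on the other side?

A: The forecaster judged H1-O2 in the hydroxy imide to be of similar strength to C1-H1. It expected a step close to thermoneutral.

B: What would set the height of the barrier?

A: The forecaster argued that polar effects should help. Electron density should move from the amine portion toward the imide oxygen at the saddle point, and that charge transfer should lower the barrier.

B: Would the free-energy correction change much?

A: The forecaster thought it would be small. Zero-point loss of the stretching mode should offset some tightening of the low modes. The forecaster concluded with one figure for the barrier.

B: And the position of the hydrogen?

A: The forecaster reasoned that near-thermoneutral energetics would put the transition state near the midpoint. The forecaster reasoned that H1-O2 would be intrinsically the shorter kind of bond, so H1 should sit slightly closer to O2 than to C1.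

B: Now the energies?

A: Now the energies: gas-phase free energy (low modes treated after Grimme, at 298 K and 1 atm) is meant, counted from the two partners' complex. The origin of both geometries and energies is a neural network potential, OrbMol v2. The potential was trained to match ωB97M-V with def2-TZVPD. Every electronic energy holds a correction from a small network trained on related steps at the potential's target DFT level.

B: What is the barrier?

A: The calculation arrives at an activation barrier of 12.2 kcal/mol. The blind guess of 10.5 kcal/mol for the barrier lies 1.7 kcal/mol under the calculated value. One conformer and arrangement of the partners was followed, and a lower one may exist.

B: And between the two sides?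

A: The step carries a 1.4 kcal/mol reaction energy between the path's two minima, with the products together as one complex.

B: What about the bonds next to the reacting hydrogen?

A: The optimised structures give a C1-N8 length of 1.45 Å at the path's reactant end, a C1-N8 distance of 1.40 Å at the saddle and a C1-N8 distance of 1.37 Å at the end of the path. On the oxygen side they have N6-O2 of length 1.25 Å at the start of the path, an N6-O2 distance of 1.32 Å at the saddle point and an N6-O2 distance of 1.36 Å at the path's end.

B: And C1-H1 itself?

A: That bond shows a C1-H1 separation of 1.10 Å at the path's start and a C1-H1 distance of 1.23 Å in the transition state. The guess of 1.30 Å for C1-H1 is 0.07 Å longer than the calculated value.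

B: Then H1-O2.

A: Computed, it shows H1-O2 of length 0.99 Å at the end of the path and an H1-O2 distance of 1.39 Å at the transition state. The forecast of 1.22 Å for H1-O2 is 0.17 Å shorter than the calculated value. Not drawn is a hydrogen bond at all three points, from a hydroxyl hydrogen that stays on its atom to a carbonyl oxygen (two bonds from N6). Thermal terms were taken from the uncorrected potential.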